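Let us read the drawing together. The alkene is `C[C:8](C#N)=[CH2:2]`. C8 carries a methyl group and a cyano group, while C2 is a bare methylene end. The partner is the peracid `C[C:9](=[O:3])[O:10][OH:7]`. Its O7 bears H7 and is tied through O10 to the carbonyl carbon C9, and C9 is double-bonded to O3. The products are the epoxide `C[C@@:8]1(C#N)[CH2:2][O:7]1` and the acid `C[C:9]([OH:3])=[O:10]`.

Which bonds must change? C2-O7 forms and C8-O7 forms, and these two close the three-membered ring of the epoxide. O7-O10 breaks. O7-H7 breaks, and H7-O3 forms. O7 goes to the alkene, and H7 goes to the carbonyl oxygen.

What would you say from the drawing alone? A forecaster who saw only the structures tried it. The forecaster reasoned that the cyano group pulls electron density out of the double bond, and that the methyl group would make up for only part of this. It therefore expected a barrier above that of a plain alkyl-substituted alkene. The forecaster thought that C8 is the poorer site for the incoming oxygen because the cyano group stands on it, so O7 should lean toward C2. The proton was expected to stay with O7 through the transition state, and its move to O3 should come afterwards. Because bond making and bond breaking should both be partly advanced, the forecaster judged the transition state to be central. The forecaster pictured two stages behind one transition state, oxygen transfer and then proton relay.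

Now walk the path. Two conventions before anything else: by bond order is meant the Wiberg bond order in the IAO basis, and energies are given in electronic energy at B3LYP-D3(BJ)/def2-SVP in the gas phase, unless something else is named, and a barrier is counted from the complex of the two partners.

Look at the two carbon-oxygen distances and at the peroxide link on the way up: at 25% of the stretch of the path in which the bonds change the electronic energy at B3LYP-D3(BJ)/def2-SVP in the gas phase is 22.6 kcal/mol above the complex of the two partners, with C2-O7 at 2.00 Å (bond order 0.27), C8-O7 at 2.37 Å (0.14), H7-O3 at 1.63 Å (0.14), O7-H7 at 1.01 Å (0.71), O7-O10 at 1.70 Å (0.69).

Where is the top? The transition state comes at 37% of the stretch of the path in which the bonds change. On its character, the blind forecast that the transition state would be central does not hold: judged by how far the bond changes have come, the transition state is early.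

How high is it? The geometry's own level gives a barrier of 24.9 kcal/mol in electronic energy above the complex of the two partners at B3LYP-D3(BJ)/def2-SVP in the gas phase. A single point on the same geometry yields a barrier of 35.9 kcal/mol in electronic energy above the complex of the two partners at ωB97M-V/def2-TZVP//B3LYP-D3(BJ)/def2-SVP in the gas phase. As to the height, the blind forecast of 20.0 kcal/mol for the barrier in electronic energy above the complex of the two partners at B3LYP-D3(BJ)/def2-SVP in the gas phase came out 4.9 kcal/mol too low.

What is the sequence of the bonds? Along the path C2-O7 and O7-O10 change together, and C2-O7 reaches half of its change at 38% of the stretch of the path in which the bonds change. For the second ring bond, along the path C2-O7 changes before C8-O7. Now turn to the proton: along the path H7-O3 and O7-H7 change together, and H7-O3 reaches half of its change at 75% of the stretch of the path in which the bonds change. The blind forecast that C2-O7 would change before H7-O3 along the path holds: along the path H7-O3 lags behind C2-O7.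

Does that make separate episodes? The forecast that the path would run in two stages does not hold: along the path the bonds change in one stage.

Finally, go to the product end and look at where H7 now stands and at what is left of the peroxide link: at 96% of the stretch of the path in which the bonds change the electronic energy at B3LYP-D3(BJ)/def2-SVP in the gas phase is 17.6 kcal/mol below the complex of the two partners, with C2-O7 at 1.40 Å (bond order 0.97), C8-O7 at 1.78 Å (0.71), H7-O3 at 0.99 Å (0.72), O7-H7 at 1.63 Å (0.14), O7-O10 at 2.32 Å (0.04).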